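Start with the groups on and next to the reacting atoms in this step: `CCO[C:6](=[CH2:2])[CH2:3][O:8][S@:1](=O)c1ccccc1>>CCO[C:6]([CH2:2][S:1](=O)(c1ccccc1)=[O:8])=[CH2:3]`. The step drawn here, read from left to right, is a [2,3] rearrangement of an allyl sulfinate to an allyl sulfone. What does C6 carry in the reactant, `[CH2:2]=[C:6]([CH2:3][O:8][S@:1](=O)c1ccccc1)OCC`? An ethoxy group, bonded through its oxygen, and two carbons: C2, a methylene end joined to C6 by a double bond, and C3, a methylene joined to C6 by a single bond. And what sits on C3? O8, which is singly bonded to S1. S1 carries two further substituents, a phenyl ring and a doubly bonded oxygen, and as drawn it is a stereocentre. Look along the chain from C2 through C6, C3 and O8 to S1: C2 and S1 stand at its two ends, with no bond between them in the reactant. Which bonds must change? C2-S1 forms, and C3-O8 breaks. At the saddle point the reacting atoms form a ring of five atoms, S1, O8, C3, C6 and C2. What is new in the product, `[CH2:3]=[C:6]([CH2:2][S:1](=O)(=[O:8])c1ccccc1)OCC`? O8-S1 rises to a double bond, and S1 now bears two doubly bonded oxygens, the phenyl ring and C2. C2-C6 drops to a single bond, and C6-C3 rises to a double bond. C3 is now a methylene end on the carbon that bears the ethoxy group. Geometries from B3LYP-D3(BJ)/def2-SVP; on them electronic energies in the gas phase, barriers from the reactant at its lowest located minimum. The barrier of this step: 38.7 kcal/mol at B3LYP/def2-SVP; 41.3 kcal/mol at B3LYP-D3(BJ)/def2-SVP; the move, +2.6 kcal/mol. The median move among 98 steps of its class computed alike is -1.2 kcal/mol; the middle eight tenths reach from -2.2 kcal/mol to +0.3 kcal/mol: this step lies over the upper end of that span. The median move of the class, -1.2 kcal/mol, falls short of the allowance in size, so the allowance weighs more; the B3LYP-D3(BJ)/def2-SVP barrier of a next step computed alike is estimated from its B3LYP/def2-SVP barrier by adding the class's median, and 1.5 kcal/mol is the allowance: in the class itself that held for eight of ten or more of the steps. Taken as it is, this step's barrier at B3LYP/def2-SVP misses the one at B3LYP-D3(BJ)/def2-SVP by 2.6 kcal/mol; adding the median gives 37.5 kcal/mol and leaves 3.8 kcal/mol: outside the allowance; here the barrier at B3LYP/def2-SVP taken as it is lies nearer than the sum. None of the 98 steps counted is this step.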